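Before any calculation, the forecaster had the drawn structures, the list of bonds that change, the level and the medium to work from. It had not one computed energy, distance or bond order in hand. That is what a chemist has at the board, so start with the drawing.

The step on the board is `O=C1CC[N+:6](=[CH2:7])[N-:3]1.CCC[CH:8]=[CH2:1]>>CCC[C@@H:8]1[CH2:7][N:6]2CCC(=O)[N:3]2[CH2:1]1`. The step drawn here, read from left to right, is a 1,3-dipolar cycloaddition of an azomethine imine to an alkene. Partner A is `[CH2:7]=[N+:6]1CCC(=O)[N-:3]1`, which bears N3, N6 and C7, and partner B is `[CH2:1]=[CH:8]CCC`, which bears C1 and C8.

Partner A is a ring of five atoms with a carbonyl group in it. N3 carries the formal negative charge and stands next to the carbonyl carbon. N6 carries the formal positive charge and is double-bonded to C7, a methylene carbon outside the ring. Partner B is a plain terminal alkene: C1 is the bare end of the double bond and C8 is the end that bears the propyl group. Reading across the arrow, two bonds form, C7-C8 and N3-C1. C7-N6 drops to a single bond and C8-C1 drops to a single bond. The two nitrogens stay joined and end up shared by the old ring and the new one. The carbonyl group and the propyl group come through untouched.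

What remained for the forecaster was to estimate how high the barrier would be, how long the two new bonds would be at the transition state, and how that transition state would look. The forecaster reasoned that the alkene carried only a propyl group and no polarizing group. It expected a moderate orbital gap between the partners and a barrier somewhat higher than with an electron-poor alkene. The forecaster reasoned that C7 would be the electrophilic end of the dipole because it sat on the positively charged nitrogen. N3 should be the nucleophilic end. The forecaster expected C7-C8 to be somewhat shorter and more advanced than N3-C1 at the transition state. It argued that N3-C1 would form at a charge-rich but less electrophilic nitrogen. Both partial bonds should remain long. The forecaster concluded that the transition state would be central.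

Now for what the calculation makes of this pair of molecules. Along the path the bonds change in one stage. Take the saddle point, and start with the contact between the two carbons. The optimised structure has a C7-C8 distance of 2.16 Å at the transition state. The forecast of 2.25 Å for C7-C8 was 0.09 Å too long, which counts as a hit. At the nitrogen end, the saddle point shows an N3-C1 distance of 2.27 Å. The forecast of 2.40 Å for N3-C1 was 0.13 Å too long, which counts as a hit. In the finished ring system the same two bonds measure a C7-C8 distance of 1.54 Å at the product end of the path and an N3-C1 distance of 1.44 Å.

A length is one way to follow a bond, and bond order is another. Charges are IAO charges and bond orders are Wiberg bond orders in the IAO basis, at B3LYP-D3(BJ)/def2-SVP. At the saddle point the new bonds carry a bond order of 0.39 for C7-C8 at the transition state and a bond order of 0.30 for N3-C1. The two drawn double bonds stand at a bond order of 1.36 for C7-N6 and a bond order of 1.53 for C8-C1. C7-C8 has covered 40% of the way to its product bond order, and N3-C1 has covered 30% of the way to its product bond order. On average the two forming bonds stand at 35% of their change in bond order. The blind forecast that the transition state would be central does not hold: the transition state is early.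

That leaves the energy of the climb. Unless something else is named, barriers are counted from the separated molecules and given in enthalpy, in the gas phase, at ωB97M-V/def2-TZVP//B3LYP-D3(BJ)/def2-SVP. Start with the orbitals of the separate partners. The gap from the HOMO of partner A to the LUMO of partner B at B3LYP-D3(BJ)/def2-SVP, 6.6 eV, is larger than the gap from the HOMO of partner B to the LUMO of partner A at B3LYP-D3(BJ)/def2-SVP, 5.3 eV. Bending the two molecules into their saddle-point shapes has a price. The electronic distortion energy of partner A at B3LYP-D3(BJ)/def2-SVP in the gas phase, 13.7 kcal/mol, is larger than that of partner B, 8.6 kcal/mol. Against that price stands an electronic interaction energy of -15.5 kcal/mol between the two distorted partners at the transition state at B3LYP-D3(BJ)/def2-SVP in the gas phase. Over the whole step, the calculation arrives at a reaction energy that comes to -41.3 kcal/mol between the separate, relaxed molecules of the two sides, in enthalpy at ωB97M-V/def2-TZVP//B3LYP-D3(BJ)/def2-SVP in the gas phase. The remaining question is the height of the climb itself. The barrier in enthalpy above the separated molecules in the gas phase, always with the saddle point and the minima on both sides as optimised at B3LYP-D3(BJ)/def2-SVP, comes to 7.6 kcal/mol at B3LYP-D3(BJ)/def2-SVP, 14.8 kcal/mol at B3LYP/6-31G(d), 10.3 kcal/mol at M06-2X/6-311+G(d,p), 8.6 kcal/mol at M06-2X/6-31G(d) and 11.8 kcal/mol at ωB97M-V/def2-TZVP. The blind forecast of 18.0 kcal/mol for the barrier in enthalpy above the separated molecules at ωB97M-V/def2-TZVP//B3LYP-D3(BJ)/def2-SVP in the gas phase was 6.2 kcal/mol too high.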